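`CO[C@@H:6]1[CH:7]=[C:2](c2ccoc2)[C:8]1=O`

How long is the ring bond C8-C6 at the top of the climb when this four-membered ring opens, and what does that climb cost?

The step as drawn is `CO[C@@H:6]1[CH:7]=[C:2](c2ccoc2)[C:8]1=O>>CO/[CH:6]=[CH:7]/[C:2](c1ccoc1)=[C:8]=O`. As drawn, from left to right, this step is an electrocyclic ring opening of a cyclobutenone to a vinylketene.

Start with the left side. C8, C2, C7 and C6 make up a four-membered ring. C8 carries the carbonyl oxygen, C2 carries the furan ring, C7 carries a hydrogen, and C6 carries a hydrogen and the methoxy group. The ring double bond joins C2 and C7. Between the two sides, C8-C6 breaks and no new bond forms between atoms that were apart. The bond that goes therefore joins the carbonyl carbon to the carbon bearing the methoxy group. On the right side, C8-C2 rises to a double bond, C7-C6 rises to a double bond, and C2-C7 drops to a single bond.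

That leaves several questions open. How long is C8-C6 at the transition state? Do the three other bonds keep pace with it? Does charge gather on either end of the bond that breaks? Where between ring and open chain does the transition state lie?

By bond order is meant the Wiberg bond order in the IAO basis, by charge the IAO charge, at B3LYP-D3(BJ)/def2-SVP. In the calculation the path begins with C8-C6 measuring 1.58 Å at the reactant end of the path, and next comes C8-C6 measuring 2.09 Å at the transition state. The same structure carries a bond order of 0.41 for C8-C6. Counted along the path, C8-C6 has made 56% of its change in bond order. Around the rest of the ring, the optimised structure has a bond order of 1.28 for C8-C2, a bond order of 1.29 for C7-C6 and a bond order of 1.37 for C2-C7. This is a central transition state. The path has a single stage.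

Now the charge at the two ends of the breaking bond. The carbonyl end has 0.34 e on C8 at the reactant end of the path and then 0.33 e on C8 at the transition state. The methoxy end has 0.04 e on C6 at the reactant end of the path and then 0.01 e on C6 at the transition state.

Next comes the cost of the climb. Unless the sentence names something else, read every energy as electronic energy with zero-point energy at ωB97M-V/def2-TZVP on geometries from B3LYP-D3(BJ)/def2-SVP in the gas phase and every barrier as measured from the reactant at its lowest located minimum. One set of structures, the saddle point and the minima on both sides as optimised at B3LYP-D3(BJ)/def2-SVP, gives a barrier in electronic energy with zero-point energy above the reactant at its lowest located minimum in the gas phase of 21.4 kcal/mol at B3LYP-D3(BJ)/def2-SVP, 20.4 kcal/mol at B3LYP-D3(BJ)/def2-TZVP, 24.8 kcal/mol at M06-2X/6-311+G(d,p), 25.2 kcal/mol at ωB97X-D/def2-TZVP and 25.6 kcal/mol at ωB97M-V/def2-TZVP.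

Does a solvent model move that barrier? Going from the gas phase to the SMD (solvation model based on density) continuum model of acetonitrile at B3LYP-D3(BJ)/def2-SVP, in electronic energy, moves the barrier, counted from the reactant at its lowest located minimum, by 0.1 kcal/mol: the two values count as about the same.

Where does the step end? The calculation gives a reaction energy of 0.0 kcal/mol between the reactant and the product, each at its lowest located minimum, in electronic energy with zero-point energy at ωB97M-V/def2-TZVP//B3LYP-D3(BJ)/def2-SVP in the gas phase.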